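`[Cl:5][C:4][Cl:6].CC(C)(c1ccc(C#N)cc1)[C:1]#[CH:8]`

The bonds to be made and changed are C4-C8, C4-C1 and C8-C1, in the reaction `[Cl:5][C:4][Cl:6].CC(C)(c1ccc(C#N)cc1)[C:1]#[CH:8]>>CC(C)(c1ccc(C#N)cc1)[C:1]1=[CH:8][C@:4]1([Cl:5])[Cl:6]`. As drawn, from left to right, this step is an addition of a singlet carbene to an alkyne (a cyclopropene forms). The carbene partner is dichlorocarbene, `[Cl:5][C:4][Cl:6]`: a single carbon, C4, bonded to two chlorine atoms, Cl5 and Cl6, and to nothing else. As drawn, C4 carries no hydrogen and no formal charge, and it has two neighbours. The alkyne partner, `[CH:8]#[C:1]C(C)(C)c1ccc(C#N)cc1`, is a terminal alkyne, and its triple bond joins C1 and C8. C8 is the terminal carbon and bears one hydrogen. C1 bears a quaternary carbon, which carries two methyl groups and a benzene ring of six carbons. That ring holds a cyano group para to the quaternary carbon. The methyl groups, the benzene ring and the cyano group stand outside the bond changes as drawn, and the quaternary carbon links them to the alkyne at C1 alone. Two new bonds are needed, and they share C4: C4-C8 forms to the terminal carbon, and C4-C1 forms to the substituted carbon. Both belong to the same step, and no bond breaks as drawn. C8-C1 is a triple bond in the alkyne and a double bond in the product. The product, `CC(C)([C:1]1=[CH:8][C:4]1([Cl:5])[Cl:6])c1ccc(C#N)cc1`, is a cyclopropene: a new three-membered ring of C1, C8 and C4, in which C4 now has four neighbours, the two chlorine atoms and both former alkyne carbons. On geometries from B3LYP-D3(BJ)/def2-SVP throughout: electronic energies in the gas phase, with barriers from the complex of the two partners. The barriers here count from the complex to which the two molecules first bind: at B3LYP-D3(BJ)/def2-SVP it lies 7.2 kcal/mol below them, and from them the barrier would read -3.6 kcal/mol, a negative number. Keep basis-set superposition in mind: with a double-zeta basis, partners that sit close use each other's basis functions, so the complex and the saddle point both come out a few kcal/mol too low relative to the separated molecules. This step's barrier reads 3.6 kcal/mol at B3LYP-D3(BJ)/def2-SVP and 4.4 kcal/mol at B3LYP-D3(BJ)/def2-TZVP, a move by +0.8 kcal/mol. Its class, 111 steps computed alike, has a median of +0.6 kcal/mol for that change, with eight of ten from 0.0 kcal/mol to +1.1 kcal/mol: this step lies inside that span. In eight of ten or more of these steps the class's median, added to the barrier at B3LYP-D3(BJ)/def2-SVP, gave the barrier at B3LYP-D3(BJ)/def2-TZVP to within 0.6 kcal/mol: on a next step of the class computed alike allow for that much. For this step too the sum came within the allowance: 4.2 kcal/mol, 0.2 kcal/mol from its barrier at B3LYP-D3(BJ)/def2-TZVP; without the median added the miss is 0.8 kcal/mol; this step is itself among the 111 steps counted.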